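The question: which bonds change in `C=CC[N+:4](=[CH2:8])[O-:2].C[C:6]([N+](=O)[O-])=[CH2:9]>>C=CC[N:4]1[CH2:8][C@@:6](C)([N+](=O)[O-])[CH2:9][O:2]1`, and how high is the barrier of this step?

Two bonds have to be made, C8-C6 and O2-C9, and two drawn double bonds have to give way: C8-N4 drops to a single bond, and C6-C9 drops to a single bond. The two partners supply these atoms as follows. In the nitrone `C=CC[N+:4](=[CH2:8])[O-:2]`, N4 carries the allyl group, a double bond to the methylene carbon C8 and a single bond to O2; N4 bears a formal positive charge and O2 a formal negative one. O2, N4 and C8 thus make up a three-atom chain, and its two ends, O2 and C8, are the atoms that take up new bonds. In the nitroalkene `[CH2:9]=[C:6](C)[N+](=O)[O-]`, C6 carries a methyl group and a nitro group and is double-bonded to the methylene carbon C9, so C6 and C9 are the two-atom unit. Three atoms and two atoms give a five-membered ring, and the labels fix how the ends pair: C8 pairs with the substituted carbon C6, and O2 pairs with the methylene carbon C9.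

Reading round the ring of the product `C=CC[N:4]1[CH2:8][C@@:6](C)([N+](=O)[O-])[CH2:9][O:2]1` gives N4, C8, C6, C9, O2 and back to N4. C6 now stands between the two ring methylene carbons and still holds the methyl and nitro groups, which makes it a stereocentre as drawn. N4 and O2 bear no formal charge in the product. The carbon-carbon double bond of the allyl group and the nitro group are drawn alike on both sides of the arrow. The transition state is endo, and its reacting atoms form a ring of five atoms. The remaining question is the height of this barrier.

Each number in a solvent rests on single points at the gas-phase geometries, in electronic energy at B3LYP-D3(BJ)/def2-SVP, and is set against the gas phase; the barrier is counted from the complex of the two partners; up to 0.5 kcal/mol counts as about the same. The calculation gives a barrier of 10.7 kcal/mol in the gas phase. For acetonitrile, the conductor-like model raises the barrier by 0.3 kcal/mol; SMD lowers it by 0.2 kcal/mol: both count as about the same as in the gas phase. For toluene, the conductor-like model raises the barrier by 0.2 kcal/mol; SMD leaves it unchanged to the tenth of a kcal/mol: both count as about the same as in the gas phase. In the conductor-like model the barrier comes out about the same in acetonitrile and in toluene: 0.1 kcal/mol apart. By charge is meant the IAO charge. The labelled atoms are O2, N4 and C8 of the nitrone and C6 and C9 of the nitroalkene as drawn, and at them C8-C6 and O2-C9 form, and C8-N4 and C6-C9 drop to single bonds. At the transition state the labelled atoms bear 0.41 e less charge, signs aside, than at the reactant end of the path. Of every 100 steps computed alike whose labelled atoms bear over 0.10 e less charge, signs aside, at the transition state, acetonitrile in the conductor-like model lowers the barrier in 31, leaves it about the same in 36 and raises it in 33: this step is one of the 36 with about the same barrier; in SMD acetonitrile leaves this step's barrier about the same.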